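Note to self, so I stop quoting "the barrier" as if it were one number. Structures first. In `C[C:9](=[O:1])[CH:8]=[C:5]=[O:2]`, C5 carries O2 and is bonded to C8, and C8 is bonded to C9, which holds O1 and the methyl group. In `C1CC1[C:6]#[CH:3]`, C6 and C3 are the two alkyne carbons: C6 carries the cyclopropyl group and C3 carries a hydrogen. The whole step as drawn: `C[C:9](=[O:1])[CH:8]=[C:5]=[O:2].C1CC1[C:6]#[CH:3]>>C[c:9]1[o:1][c:6](C2CC2)[cH:3][c:5](=[O:2])[cH:8]1`. Two bonds form, O1-C6 and C5-C3. The product `Cc1cc(=O)cc(C2CC2)o1` has a six-membered ring.

As drawn, from left to right, this step is a [4+2] cycloaddition of an alpha-oxoketene with an alkyne to a 4H-pyran-4-one.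

The new bonds O1-C6 and C5-C3 close the ring. What needs sorting out now is how one saddle point gets quoted. How high is it in bare electronic energy? Where does it stand in each further kind of energy? And from which zero is it counted?

Convention for these notes: barriers are counted from the separated molecules; unless something else is named they are given in electronic energy, in the gas phase, at ωB97M-V/def2-TZVP//B3LYP-D3(BJ)/def2-SVP. On that footing the calculation finds a barrier in electronic energy above the separated molecules at ωB97M-V/def2-TZVP//B3LYP-D3(BJ)/def2-SVP in the gas phase that comes to 17.8 kcal/mol.

Next, the kinds of energy, one at a time. With zero-point energy the step has a barrier in electronic energy with zero-point energy above the separated molecules at ωB97M-V/def2-TZVP//B3LYP-D3(BJ)/def2-SVP in the gas phase that comes to 18.6 kcal/mol. For enthalpy the calculation has a barrier in enthalpy above the separated molecules at ωB97M-V/def2-TZVP//B3LYP-D3(BJ)/def2-SVP in the gas phase that comes to 18.2 kcal/mol. In free energy the step carries a barrier in free energy (harmonic, 1 atm) above the separated molecules at ωB97M-V/def2-TZVP//B3LYP-D3(BJ)/def2-SVP in the gas phase that comes to 30.1 kcal/mol. With the low modes after Grimme the step shows a barrier in free energy (low modes after Grimme, 1 atm) above the separated molecules at ωB97M-V/def2-TZVP//B3LYP-D3(BJ)/def2-SVP in the gas phase that comes to 31.3 kcal/mol.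

The standard state of a free energy for dissolved species is the fixed reference concentration at which every species is taken. On that reference the harmonic treatment yields a barrier in free energy (harmonic, 1 M) above the separated molecules at ωB97M-V/def2-TZVP//B3LYP-D3(BJ)/def2-SVP in the gas phase that comes to 28.2 kcal/mol. The Grimme treatment of the low modes yields a barrier in free energy (low modes after Grimme, 1 M) above the separated molecules at ωB97M-V/def2-TZVP//B3LYP-D3(BJ)/def2-SVP in the gas phase that comes to 29.4 kcal/mol.

Now the zero. The two partners also form a complex at the reactant end of the path, and that minimum is a starting point of its own. From it the electronic count is a barrier in electronic energy above the complex of the two partners at ωB97M-V/def2-TZVP//B3LYP-D3(BJ)/def2-SVP in the gas phase that comes to 22.7 kcal/mol. The same zero in free energy has a barrier in free energy (low modes after Grimme, 1 M) above the complex of the two partners at ωB97M-V/def2-TZVP//B3LYP-D3(BJ)/def2-SVP in the gas phase that comes to 23.9 kcal/mol. For the distance between the two zeros: counted from the complex of the two partners the barrier in electronic energy at B3LYP-D3(BJ)/def2-SVP in the gas phase is 6.7 kcal/mol higher than counted from the separated molecules. Keep basis-set superposition in mind: with a double-zeta basis, partners that sit close use each other's basis functions, so the complex and the saddle point both come out a few kcal/mol too low relative to the separated molecules.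

Last, where the step leads. The path ends with a reaction energy of -53.4 kcal/mol in electronic energy between the minima at the two ends of the path at ωB97M-V/def2-TZVP//B3LYP-D3(BJ)/def2-SVP in the gas phase. The same path has a reaction energy of -57.3 kcal/mol in electronic energy between the minima at the two ends of the path at B3LYP-D3(BJ)/def2-SVP in the gas phase.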